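Methoxy member: `CC(=O)/[CH:7]=[N+:8](/C)[O-:1].CO[CH:9]=[CH2:3]>>CO[C@@H:9]1[O:1][N:8](C)[C@@H:7](C(C)=O)[CH2:3]1`

Cyanomethyl member: `CC(=O)/[CH:7]=[N+:8](/C)[O-:1].N#CC[CH:9]=[CH2:3]>>CC(=O)[C@@H:7]1[N:8](C)[O:1][C@@H:9](CC#N)[CH2:3]1`

One class holds both reactions shown: taken from left to right as drawn, either one is a 1,3-dipolar cycloaddition of a nitrone to an alkene.

Same in both: the left-hand side holds the nitrone, with an acetyl group on C7, a methyl group on N8, a double bond between C7 and N8, a positive formal charge on N8 and a negative one on O1. Beside it stands an alkene whose double bond joins C3, a methylene end, to C9. The right-hand side of each reaction is one molecule, a five-membered ring running O1, N8, C7, C3, C9 and back to O1. Two bonds form, the same two in both members: C7-C3 and O1-C9. C7-N8 drops to a single bond, and C3-C9 drops to a single bond. The formal charges on N8 and O1 are gone on the right-hand side.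

Now the one group that is changed. It stands on C9, itself an atom whose bonds change, on both sides of each reaction. In the methoxy member it is methoxy, tied to C9 through its oxygen, and on the right-hand side C9 carries that oxygen and ring atom O1. In the cyanomethyl member it is cyanomethyl, tied to C9 through a methylene carbon, with its cyano group one atom removed from C9.

Reactants and products keep their gas-phase structures, and the solvent model is applied to these in a single-point calculation; a difference of 1.0 kcal/mol or less is too close to call; above that, the lower reaction energy is the more negative or less positive one; the reaction energies compared are electronic ones, from the single level B3LYP-D3(BJ)/def2-SVP; for both members the reaction energy is taken between the separate, relaxed molecules of the two sides, right-hand side less left-hand side. The methoxy member has a reaction energy of -32.3 kcal/mol in the gas phase, the cyanomethyl member one of -30.3 kcal/mol; the methoxy member's reaction energy is the lower of the two, by 2.0 kcal/mol. The reaction energies in a conductor-like polarizable continuum model of toluene are -30.1 kcal/mol (the methoxy member) and -28.3 kcal/mol (the cyanomethyl member): the methoxy member is lower in reaction energy by 1.8 kcal/mol. The difference, the cyanomethyl member's reaction energy less the methoxy member's, is itself a reaction energy: that of a formal exchange, the cyanomethyl member's reaction run forwards and the methoxy member's run backwards. The methoxy member's reaction energy shifts by +2.2 kcal/mol between the gas phase and the conductor-like model of toluene; the cyanomethyl member's shifts by +2.0 kcal/mol: the difference goes from +2.0 kcal/mol to +1.8 kcal/mol, a change of 0.2 kcal/mol. Within the class (286 counted pairs from 353 reactions), this change of medium shifts a reaction energy by 2.1 kcal/mol and the difference within a pair by 0.4 kcal/mol, median sizes; in eight pairs out of ten the difference changes by at most 0.7 kcal/mol; of 195 pairs with a lower member in the gas phase, that member is still the lower in the conductor-like model of toluene in 176, the other one in none, and the call is too close in 19; that count includes this pair. In the case of one more pair from this class, the difference in the conductor-like model of toluene can be put equal to the one in the gas phase, a rule that is off by 0.7 kcal/mol or less eight times out of ten; the lower member stays the lower in 176 of 195 pairs that can be ranked; the 0.4 kcal/mol of a difference compares with 2.1 kcal/mol for a reaction energy on its own: at least double; the accuracy of the continuum model is not what these counts test. For this pair the rule is off by 0.2 kcal/mol, a miss within the 0.7 kcal/mol that covers eight pairs in ten; and the methoxy member keeps the lower reaction energy from the gas phase to the conductor-like model of toluene.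

How often such an estimate holds was counted on some computed cases of the class; for further cases it may hold less often.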